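`N#CC[N:4]=[N+:1]=[N-:8].Fc1cccc([C:3]#[CH:7])c1`

In the azide the cyanomethyl group sits on N4, while N8 stands free at the end of the nitrogen chain. In the alkyne C3 carries an aryl ring with a fluorine meta to the triple bond, and C7 carries only hydrogen. The step as drawn is `N#CC[N:4]=[N+:1]=[N-:8].Fc1cccc([C:3]#[CH:7])c1>>N#CC[n:4]1[n:1][n:8][cH:7][c:3]1-c1cccc(F)c1`. As drawn, from left to right, this step is a 1,3-dipolar cycloaddition of an azide to an alkyne. N4-C3 and N8-C7 form, which puts the aryl group on C3 next to the cyanomethyl group on N4. The product holds a five-membered ring of three nitrogens and two carbons.

The forecaster reasoned that the cyanomethyl group would draw electron density from the azide. It expected the meta fluorine to leave the alkyne slightly electron-poor. With both partners withdrawing, orbital matching should be only moderate. The forecaster argued that the aryl group next to N4 would raise the barrier of this path. The forecaster reasoned that two sigma bonds would replace two pi bonds and that the new ring would bring added stabilisation. It guessed one value for the barrier and one for the reaction energy.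

The barrier of a single saddle point can be quoted in several ways. As a convention, unless something else is named, an energy here is an electronic energy at ωB97M-V/def2-TZVP on geometries from B3LYP-D3(BJ)/def2-SVP in the gas phase and a barrier is counted from the separated molecules. For this saddle point the calculation arrives at a barrier of 17.4 kcal/mol in electronic energy above the separated molecules at ωB97M-V/def2-TZVP//B3LYP-D3(BJ)/def2-SVP in the gas phase. The blind forecast of 25.0 kcal/mol for the barrier in electronic energy above the separated molecules at ωB97M-V/def2-TZVP//B3LYP-D3(BJ)/def2-SVP in the gas phase turned out 7.6 kcal/mol too high.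

Zero-point vibration comes in next, and the saddle point shows a barrier of 18.0 kcal/mol in electronic energy with zero-point energy above the separated molecules at ωB97M-V/def2-TZVP//B3LYP-D3(BJ)/def2-SVP in the gas phase.

The enthalpy of activation is the enthalpy difference between the saddle point and the separated molecules, which takes in the vibrational and thermal terms along with the pressure-volume term. For this step that quantity appears as a barrier of 17.7 kcal/mol in enthalpy above the separated molecules at ωB97M-V/def2-TZVP//B3LYP-D3(BJ)/def2-SVP in the gas phase.

The step to free energy brings a barrier of 30.0 kcal/mol in free energy (harmonic, 1 atm) above the separated molecules at ωB97M-V/def2-TZVP//B3LYP-D3(BJ)/def2-SVP in the gas phase. The treatment of the low modes leads to a barrier of 31.4 kcal/mol in free energy (low modes after Grimme, 1 atm) above the separated molecules at ωB97M-V/def2-TZVP//B3LYP-D3(BJ)/def2-SVP in the gas phase. A change of standard state gives a barrier of 28.1 kcal/mol in free energy (harmonic, 1 M) above the separated molecules at ωB97M-V/def2-TZVP//B3LYP-D3(BJ)/def2-SVP in the gas phase. Its counterpart for the low modes is a barrier of 29.6 kcal/mol in free energy (low modes after Grimme, 1 M) above the separated molecules at ωB97M-V/def2-TZVP//B3LYP-D3(BJ)/def2-SVP in the gas phase.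

The remaining variable here is the level of theory. One set of structures, the saddle point and the minima on both sides as optimised at B3LYP-D3(BJ)/def2-SVP, gives a barrier in electronic energy above the separated molecules in the gas phase of 11.5 kcal/mol at B3LYP-D3(BJ)/def2-SVP, 15.7 kcal/mol at M06-2X/6-31G(d), 11.4 kcal/mol at PBE0-D3(BJ)/def2-SVP, 15.4 kcal/mol at ωB97X-D/def2-SVP and 17.4 kcal/mol at ωB97M-V/def2-TZVP.

The step leads to the ring. The path has a -67.6 kcal/mol reaction energy in electronic energy between the minima at the two ends of the path at ωB97M-V/def2-TZVP//B3LYP-D3(BJ)/def2-SVP in the gas phase. The two sides show a -73.3 kcal/mol reaction energy in electronic energy between the separate, relaxed molecules of the two sides at ωB97M-V/def2-TZVP//B3LYP-D3(BJ)/def2-SVP in the gas phase. The blind forecast of -60.0 kcal/mol for the reaction energy in electronic energy between the separate, relaxed molecules of the two sides at ωB97M-V/def2-TZVP//B3LYP-D3(BJ)/def2-SVP in the gas phase turned out 13.3 kcal/mol too high.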